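Three bonds change as drawn in `CC(C)(C)Oc1cccc[n:6]1.[CH2:3]1[O:8][O:7]1>>CC(C)(C)Oc1cccc[n+:6]1[O-:8].[CH2:3]=[O:7]`: N6-O8 forms, O8-O7 breaks and O8-C3 breaks. I read the left side now. `[CH2:3]1[O:8][O:7]1` is a three-membered ring of C3, O7 and O8. O8 is bonded to both of the other ring atoms, and it leaves them both. It ends on N6, the ring nitrogen of `CC(C)(C)Oc1cccc[n:6]1`. In `CC(C)(C)Oc1cccc[n+:6]1[O-:8]`, N6 carries a positive formal charge and O8 a negative one. C3 and O7 stay bonded and leave as `[CH2:3]=[O:7]`. O7-C3 rises to a double bond. The tert-butoxy group stays where it is, on the carbon next to N6, and the six-membered ring stays whole.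

The step drawn here, read from left to right, is an oxidation of a pyridine at nitrogen to its N-oxide by a dioxirane.

That settles the bonds. Two questions are open. How high is the saddle point? And how far does that number differ from level to level? I fix the structures now. The saddle point and the minima on both sides were optimised at B3LYP-D3(BJ)/def2-SVP, and every other level here is a single point on those geometries.

Unless the sentence names something else, read every energy as electronic energy at B3LYP-D3(BJ)/def2-SVP in the gas phase and every barrier as measured from the separated molecules.

I begin at the geometry's own level. The calculation finds a barrier that comes to 10.0 kcal/mol in electronic energy above the separated molecules at B3LYP-D3(BJ)/def2-SVP in the gas phase. The step as a whole comes out with a -27.9 kcal/mol reaction energy in electronic energy between the separate, relaxed molecules of the two sides at B3LYP-D3(BJ)/def2-SVP in the gas phase.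

Now I go through the other levels, one at a time. I take M06-2X/6-311+G(d,p) next. On the same structures, the computed saddle point stands at a barrier that comes to 22.5 kcal/mol in electronic energy above the separated molecules at M06-2X/6-311+G(d,p)//B3LYP-D3(BJ)/def2-SVP in the gas phase. For the two sides I get a -22.4 kcal/mol reaction energy in electronic energy between the separate, relaxed molecules of the two sides at M06-2X/6-311+G(d,p)//B3LYP-D3(BJ)/def2-SVP in the gas phase. How big is the shift against the starting level? In electronic energy in the gas phase, the change from B3LYP-D3(BJ)/def2-SVP to M06-2X/6-311+G(d,p)//B3LYP-D3(BJ)/def2-SVP raises the barrier, counted from the separated molecules, by 12.5 kcal/mol.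

One level remains, PBE0-D3(BJ)/def2-TZVP. I write down its saddle point: a barrier that comes to 17.2 kcal/mol in electronic energy above the separated molecules at PBE0-D3(BJ)/def2-TZVP//B3LYP-D3(BJ)/def2-SVP in the gas phase. Its entry for the two sides is a -23.1 kcal/mol reaction energy in electronic energy between the separate, relaxed molecules of the two sides at PBE0-D3(BJ)/def2-TZVP//B3LYP-D3(BJ)/def2-SVP in the gas phase. I ask the same question once more. What is the shift here? In electronic energy in the gas phase, the change from B3LYP-D3(BJ)/def2-SVP to PBE0-D3(BJ)/def2-TZVP//B3LYP-D3(BJ)/def2-SVP raises the barrier, counted from the separated molecules, by 7.2 kcal/mol.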